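Start with the bonds to make and break in `COc1co[c:8]([N:3]=[N+:4]=[N-:7])[n:6]1>>COc1co[c:8]2[n:3][n:4][n:7][n:6]12`. One bond has to be made: N6-N7 forms between the ring nitrogen N6 and N7, the end nitrogen of the azide group. None has to be broken outright as drawn. The bond orders of C8-N3, N3-N4, N4-N7 and C8-N6 change in the same step. The starting material has one five-membered ring, carrying a methoxy group and an azide group. The azide group stands on C8, next to N6, and its chain runs N3, N4, N7. The product has a second five-membered ring fused to the original one.

As drawn, from left to right, this step is an azide-tetrazole ring closure.

For a chemist planning to make or keep this azide, the questions are plain. How high is the barrier to this closure? Does that figure stay put when the energy is counted another way, when the method changes, or when a solvent surrounds the molecule? And where does the step end up?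

Before any figure, the ground rules: barriers are counted from the reactant at its lowest located minimum; unless something else is named they are given in electronic energy, in the gas phase, at ωB97M-V/def2-TZVP//B3LYP-D3(BJ)/def2-SVP. The closure has a barrier of 28.7 kcal/mol in electronic energy above the reactant at its lowest located minimum at ωB97M-V/def2-TZVP//B3LYP-D3(BJ)/def2-SVP in the gas phase.

Now go through the kinds of energy one at a time, starting from that bare figure. Zero-point energy comes in next, and the step carries a barrier of 28.1 kcal/mol in electronic energy with zero-point energy above the reactant at its lowest located minimum at ωB97M-V/def2-TZVP//B3LYP-D3(BJ)/def2-SVP in the gas phase. Enthalpy comes after that, with a barrier of 27.5 kcal/mol in enthalpy above the reactant at its lowest located minimum at ωB97M-V/def2-TZVP//B3LYP-D3(BJ)/def2-SVP in the gas phase. Free energy is the next kind, and the harmonic treatment gives a barrier of 28.5 kcal/mol in free energy (harmonic, 1 atm) above the reactant at its lowest located minimum at ωB97M-V/def2-TZVP//B3LYP-D3(BJ)/def2-SVP in the gas phase. Handling the low modes differently gives a barrier of 28.7 kcal/mol in free energy (low modes after Grimme, 1 atm) above the reactant at its lowest located minimum at ωB97M-V/def2-TZVP//B3LYP-D3(BJ)/def2-SVP in the gas phase. The standard state of a free energy for a dissolved species is the fixed concentration at which that free energy is quoted. With the reference switched to concentration, the harmonic treatment gives a barrier of 28.5 kcal/mol in free energy (harmonic, 1 M) above the reactant at its lowest located minimum at ωB97M-V/def2-TZVP//B3LYP-D3(BJ)/def2-SVP in the gas phase, and the low-mode treatment gives a barrier of 28.7 kcal/mol in free energy (low modes after Grimme, 1 M) above the reactant at its lowest located minimum at ωB97M-V/def2-TZVP//B3LYP-D3(BJ)/def2-SVP in the gas phase.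

Next the structures stay as they are and the method changes. On the geometries optimised at B3LYP-D3(BJ)/def2-SVP, the saddle point's and those of the minima on both sides, the barrier in electronic energy above the reactant at its lowest located minimum in the gas phase comes to 31.2 kcal/mol at B3LYP-D3(BJ)/def2-SVP, 32.8 kcal/mol at M06-2X/def2-TZVP, 29.4 kcal/mol at PBE0-D3(BJ)/def2-TZVP, 30.6 kcal/mol at ωB97X-D/6-311+G(d,p) and 28.7 kcal/mol at ωB97M-V/def2-TZVP. Set beside the level of the geometries, in electronic energy in the gas phase, the change from B3LYP-D3(BJ)/def2-SVP to M06-2X/def2-TZVP//B3LYP-D3(BJ)/def2-SVP raises the barrier, counted from the reactant at its lowest located minimum, by 1.5 kcal/mol. A second comparison starts from that same level: in electronic energy in the gas phase, the change from B3LYP-D3(BJ)/def2-SVP to PBE0-D3(BJ)/def2-TZVP//B3LYP-D3(BJ)/def2-SVP lowers the barrier, counted from the reactant at its lowest located minimum, by 1.8 kcal/mol. A third comparison completes the set: in electronic energy in the gas phase, the change from B3LYP-D3(BJ)/def2-SVP to ωB97X-D/6-311+G(d,p)//B3LYP-D3(BJ)/def2-SVP moves the barrier, counted from the reactant at its lowest located minimum, by 0.6 kcal/mol, which counts as about the same.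

Last, the molecule goes into a continuum solvent. Going from the gas phase to a conductor-like polarizable continuum model of acetonitrile at B3LYP-D3(BJ)/def2-SVP, in electronic energy, moves the barrier, counted from the reactant at its lowest located minimum, by 1.0 kcal/mol, which counts as about the same. The same solvent comes up once again: going from the gas phase to the SMD (solvation model based on density) continuum model of acetonitrile at B3LYP-D3(BJ)/def2-SVP, in electronic energy, lowers the barrier, counted from the reactant at its lowest located minimum, by 2.0 kcal/mol. The second solvent gets the same pair of models: going from the gas phase to a conductor-like polarizable continuum model of toluene at B3LYP-D3(BJ)/def2-SVP, in electronic energy, moves the barrier, counted from the reactant at its lowest located minimum, by 0.5 kcal/mol, which counts as about the same, and going from the gas phase to the SMD (solvation model based on density) continuum model of toluene at B3LYP-D3(BJ)/def2-SVP, in electronic energy, lowers the barrier, counted from the reactant at its lowest located minimum, by 1.4 kcal/mol.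

Where does the closure end up? The step has a reaction energy in electronic energy between the minima at the two ends of the path at B3LYP-D3(BJ)/def2-SVP in the gas phase that comes to 18.9 kcal/mol. The calculation reports a reaction energy in electronic energy between the minima at the two ends of the path at ωB97M-V/def2-TZVP//B3LYP-D3(BJ)/def2-SVP in the gas phase that comes to 12.6 kcal/mol.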